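`[CH2:8]=[N+:9]=[N-:7].COC(=O)[CH:1]=[C:4](C)C`

Two bonds have to be made here, C8-C4 and N7-C1, and you can read both straight off the drawing: `[CH2:8]=[N+:9]=[N-:7].COC(=O)[CH:1]=[C:4](C)C>>COC(=O)[C@H:1]1[N:7]=[N:9][CH2:8][C:4]1(C)C`. As drawn, from left to right, this step is a 1,3-dipolar cycloaddition of a diazo compound to an alkene.

Take the left-hand partner, `[CH2:8]=[N+:9]=[N-:7]`. It is a chain of three atoms: C8 carries two hydrogens and is joined to N9, and N9 is joined to the terminal nitrogen, N7. N9 carries the positive formal charge and N7 the negative one. Now the right-hand partner, `COC(=O)[CH:1]=[C:4](C)C`. You see a double bond between C1 and C4. C1 carries the ester group and one hydrogen, and C4 carries two methyl groups. So each end of the chain has a carbon to reach: C8 goes to C4, and N7 goes to C1.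

Now read the right-hand side of the drawing, `COC(=O)[C@H:1]1[N:7]=[N:9][CH2:8][C:4]1(C)C`. Its ring holds five atoms, C1, N7, N9, C8 and C4, and the formal charges are gone. C8-N9 drops to a single bond. C4-C1 drops to a single bond as well. In the ring, N7 and N9 are joined by a double bond. C1 still bears the ester group, and C4 now has four carbon neighbours: C8, C1 and the two methyl carbons.

Now to the calculation. Bond orders are Wiberg bond orders in the IAO basis. What follows is electronic energy at B3LYP-D3(BJ)/def2-SVP in the gas phase wherever nothing else is named, with each barrier counted from the complex of the two partners. The path has a single stage. At the transition state the reacting atoms form a ring of five atoms, and the form is s-cis: the carbonyl group on C1 has its oxygen on the same side of its bond to C1 as the double bond C4-C1.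

Where does the transition state lie? The transition state lies at 35% of the stretch of the path in which the bonds change. Judged by how far the bond changes have come, the transition state is early.

And how high is it? The calculation puts the climb at a barrier of 18.2 kcal/mol in electronic energy above the complex of the two partners at B3LYP-D3(BJ)/def2-SVP in the gas phase. Beside it stands a barrier of 19.6 kcal/mol in electronic energy above the complex of the two partners at ωB97M-V/def2-TZVP//B3LYP-D3(BJ)/def2-SVP in the gas phase.

Now look again at C8 and C4, and at N7 and C1: 48% into the stretch of the path in which the bonds change, the electronic energy at B3LYP-D3(BJ)/def2-SVP in the gas phase stands at 15.2 kcal/mol above the complex of the two partners; C8-C4 is 1.94 Å long (bond order 0.63), N7-C1 is 2.31 Å long (0.39). Then keep your eye on the same two pairs of atoms: 99% into that stretch the energy stands at -14.3 kcal/mol; C8-C4 is 1.56 Å long (bond order 0.95), N7-C1 is 1.64 Å long (0.87). The point at 99% of that stretch is not the path's end: its energy stands 5.9 kcal/mol above the minimum at the product end of the path. Across the whole step you have a reaction energy in electronic energy between the minima at the two ends of the path at B3LYP-D3(BJ)/def2-SVP in the gas phase that comes to -20.2 kcal/mol. This step's reaction energy is better taken from ωB97M-V/def2-TZVP, which on the same geometries gives -29.0 kcal/mol.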